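`C[c:8]1[n:6][n:10][cH:7][n:9][n:3]1.C[CH:11]=[CH2:2]>>C[C@:8]12[N:6]=[N:10][C@H:7]([N:9]=[N:3]1)[CH2:2][C@@H:11]2C`

`C[c:8]1[n:6][n:10][cH:7][n:9][n:3]1.O=C(C(F)(F)F)[CH:11]=[CH2:2]>>C[C@@:8]12[N:6]=[N:10][C@@H:7]([N:9]=[N:3]1)[CH2:2][C@H:11]2C(=O)C(F)(F)F`

The pair shown is made of two reactions of a single class: each time, from left to right as drawn, a Diels-Alder reaction of an azine with an alkene or allene.

Both members share one left-hand partner, the azine: a six-membered ring of four nitrogens and two carbons. Going round it: C8, N6, N10, C7, N9, N3, back to C8. C8 carries a methyl group of its own, present in both members and not the group that varies, and C7 carries a hydrogen. The other left-hand partner in each member is an alkene, with C11 doubly bonded to the methylene end C2. The right-hand side of each member is one bicyclic molecule with C8 and C7 as bridgeheads.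

Bond changes, the same in both members. Two bonds form: C8-C11 and C7-C2. C11-C2 drops to a single bond. C8-N3, C8-N6, N9-C7 and N10-C7 each drop to a single bond. N3-N9 rises to a double bond, and so does N6-N10. Every pair of atoms bonded on the left is still bonded on the right, so no connection is gone outright.

The changed group is on C11. In the methyl member it is a methyl group. In the trifluoroacetyl member it is a trifluoroacetyl group, attached through its carbonyl carbon, which also bears the oxygen and a trifluoromethyl group. On the left it stands directly on an alkene carbon whose bonds change. On the right it stands on that same atom, C11, now bonded to both C2 and C8.

What is compared throughout is the electronic reaction energy at B3LYP-D3(BJ)/def2-SVP; reaction energies are ranked with their signs, the more negative being the lower, and not ranked at 1.0 kcal/mol or less apart; the structures of reactants and products were optimised once, in the gas phase, and both media use them; one definition serves both members: right-hand side less left-hand side, taken between the separate, relaxed molecules of the two sides.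

The methyl member's reaction energy in the gas phase amounts to -22.6 kcal/mol, the trifluoroacetyl member's to -18.6 kcal/mol: the methyl member is lower in reaction energy by 4.0 kcal/mol.

In a conductor-like polarizable continuum model of acetonitrile, -22.3 kcal/mol is computed as the reaction energy of the methyl member, -17.2 kcal/mol as that of the trifluoroacetyl member; the two differ by 5.1 kcal/mol, with the methyl member the lower.

Subtracting the methyl member's reaction energy from the trifluoroacetyl member's gives the energy of a formal exchange: the trifluoroacetyl member's reaction forwards, the methyl member's backwards.

On going from the gas phase to the conductor-like model of acetonitrile the reaction energy of the methyl member shifts by +0.3 kcal/mol, the one of the trifluoroacetyl member by +1.4 kcal/mol; with its sign, the difference is +4.0 kcal/mol before and +5.1 kcal/mol after the change, 1.1 kcal/mol apart.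

The count for this class covers 319 pairs built from 277 reactions: by size, reaction energies shift by 1.5 kcal/mol in the median and differences change by 0.7 kcal/mol; eight in ten differences change by no more than 1.3 kcal/mol; 233 pairs can be ranked in the gas phase, and in the conductor-like model of acetonitrile the ranking is unchanged in 207, reversed in none and lost, as too close, in 26; this pair is one of the pairs counted for the class.

Looking ahead to the next pair of this class, take the difference as it stands in the gas phase and use that value in the conductor-like model of acetonitrile: eight pairs out of ten stay within 1.3 kcal/mol; of the 233 ranked pairs the ranking survives in 207; for a single reaction energy the median shift is 1.5 kcal/mol: at least twice a difference's 0.7 kcal/mol; the counts compare one setting with the other and give no verdict on the continuum model.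

Held against that rule, this pair's difference changes by 1.1 kcal/mol, within the rule's 1.3 kcal/mol; and the methyl member keeps the lower reaction energy from the gas phase to the conductor-like model of acetonitrile.

How often such an estimate holds was counted on some computed cases of the class; for further cases it may hold less often.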